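The groups at the reacting atoms can be read from the reaction as drawn, `CN(C)C(=O)[C:9]1=[CH:3][CH2:4]C[CH2:8]1>>CN(C)C(=O)[C:9]1=[CH:8]C[CH:4]=[CH:3]1.[H][H]`: a dimethylamide group sits on C9, attached through its carbonyl carbon, and C9 is the ring neighbour of both C3 and C8. The step drawn here, read from left to right, is a loss of dihydrogen from a five-membered ring (a 1,4-elimination across the ring). The reactant, `CN(C)C(=O)[C:9]1=[CH:3][CH2:4]C[CH2:8]1`, is a five-membered carbon ring with one double bond, between C9 and C3. Going round from C3, the ring passes through C4, an unlabelled methylene carbon and C8, and then closes at C9. C3 bears one hydrogen, and C9 bears none. C4 and C8 are both methylene carbons: C4 carries H4 and one other hydrogen, while C8 carries H8 and one other hydrogen. C4 and C8 are linked through the unlabelled methylene carbon on one side of the ring and through C3 and C9 on the other. The amide nitrogen bears two methyl groups, and the bonds of the amide group are absent from the list of changes. H4-C4 breaks, C8-H8 breaks, and H4-H8 forms, giving dihydrogen, `[H][H]`. Within the ring, C4-C3 rises to a double bond, C9-C8 rises to a double bond, and C3-C9 drops to a single bond. The new ring, `CN(C)C(=O)[C:9]1=[CH:8]C[CH:4]=[CH:3]1`, holds two double bonds joined by that single bond, and C4 and C8 now bear one hydrogen each. Electronic energies in the gas phase, barriers from the reactant at its lowest located minimum; both levels on geometries from B3LYP-D3(BJ)/def2-SVP. +0.2 kcal/mol: by so much this step's barrier moves from B3LYP-D3(BJ)/def2-SVP, 60.7 kcal/mol, to B3LYP-D3(BJ)/def2-TZVP, 60.9 kcal/mol. The 149 steps of its class computed alike show +0.9 kcal/mol in the median for that change, eight of ten between +0.3 kcal/mol and +1.7 kcal/mol: this step lies under the lower end of that span. For a next step of this class computed alike: add the class's median to the barrier at B3LYP-D3(BJ)/def2-SVP and allow for 0.8 kcal/mol: so near the sum came to the barrier at B3LYP-D3(BJ)/def2-TZVP in eight of ten or more of these steps. For this step the sum is 61.6 kcal/mol and the barrier at B3LYP-D3(BJ)/def2-TZVP 60.9 kcal/mol: 0.7 kcal/mol apart, within the allowance.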